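We begin with what the forecaster had in front of it: two structures, the bonds that change, the level, the medium and what was asked. It had no energy, no distance and no bond order from the calculation.

On the board we write the step as drawn: `Cl[C:7]#[N+:9][N-:2]c1ccccc1.Fc1cc(F)cc([C:1]#[CH:8])c1>>Fc1cc(F)cc(-[c:1]2[n:2](-c3ccccc3)[n:9][c:7](Cl)[cH:8]2)c1`.

As drawn, from left to right, this step is a 1,3-dipolar cycloaddition of a nitrile imine to an alkyne.

Partner A is `Cl[C:7]#[N+:9][N-:2]c1ccccc1`, which bears N2, C7 and N9, and partner B is `[CH:8]#[C:1]c1cc(F)cc(F)c1`, which bears C1 and C8.

Let us read the drawing slowly. In partner A, C7 carries the chlorine and is triply bonded to N9. N9 carries the formal positive charge, and N2 carries the formal negative charge and the phenyl ring. In partner B, C1 and C8 are joined by the triple bond. C1 carries the ring with the two fluorines, and C8 carries the hydrogen. Two bonds form, C7-C8 and N2-C1, and a five-membered ring closes that holds N2, N9, C7, C8 and C1. The chlorine stays on C7, and the phenyl ring stays on N2.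

From here we follow the forecaster. The forecaster reasoned that the chlorine would pull electron density from C7 and make it the more electrophilic end of the dipole. It thought the phenyl ring would spread the charge on N2 and leave that nitrogen a softer and more reluctant partner. The forecaster judged C8 to be the more polarizable end of partner B, and it expected the fluorinated ring to draw density from C1. The forecaster concluded that C7 would reach for C8 first and that N2 would stay further from C1. The forecaster guessed a length for each of the two new bonds on that reasoning. It expected both bonds to be long at the transition state and both partners to be only slightly distorted, and it concluded that the transition state would be early.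

Then the height of the climb. The forecaster reasoned that the step should go readily because partner A was a high-energy dipole. It expected the fluorinated ring to slow the attack of the dipole somewhat, and it thought the chlorine on C7 would help by lowering the acceptor level of the dipole. The forecaster guessed one figure for the barrier above the complex of the two partners.

Now we turn to the calculation. The setting, unless another is named: electronic energy, ωB97M-V/def2-TZVP//B3LYP-D3(BJ)/def2-SVP, the gas phase, with a barrier measured from the complex of the two partners.

How high is the climb? The calculation gives a barrier that comes to 9.6 kcal/mol in electronic energy above the complex of the two partners at ωB97M-V/def2-TZVP//B3LYP-D3(BJ)/def2-SVP in the gas phase.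

The blind forecast of 13.0 kcal/mol for the barrier in electronic energy above the complex of the two partners at ωB97M-V/def2-TZVP//B3LYP-D3(BJ)/def2-SVP in the gas phase turned out 3.4 kcal/mol too high.

The whole step carries a -108.9 kcal/mol reaction energy in electronic energy between the minima at the two ends of the path at ωB97M-V/def2-TZVP//B3LYP-D3(BJ)/def2-SVP in the gas phase.

Next we look at the geometry of the two new bonds, carbon end of the dipole to begin with. The optimised structure has a C7-C8 distance of 2.30 Å at the transition state.

The forecast of 2.20 Å for C7-C8 turned out 0.10 Å too short, which counts as a hit.

The nitrogen end of the dipole shows an N2-C1 distance of 2.81 Å.

The forecast of 2.65 Å for N2-C1 turned out 0.16 Å too short.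

For scale, we write beside these a C7-C8 distance of 1.41 Å at the product end of the path and an N2-C1 distance of 1.38 Å.

Lengths are one way to read these bonds, and orders are another. The bond orders are of Wiberg's kind, in the IAO basis and the charges are IAO charges, at B3LYP-D3(BJ)/def2-SVP.

The two new bonds show a bond order of 0.22 for C7-C8 at the transition state and a bond order of 0.09 for N2-C1. The bonds already present in the partners stand at a bond order of 1.44 for N9-N2, a bond order of 2.02 for C7-N9 and a bond order of 2.61 for C8-C1.

Along the path N2-C1 lags behind C7-C8.

The path runs in one stage, with a synchronicity of 0.62 at the transition state.

Between the partners, partner A has given up 0.05 e of charge at the transition state, and partner B has taken up 0.05 e of charge at the transition state.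

How far along the path does this structure stand? C7-C8 has made 16% of its change in bond order at the transition state, and N2-C1 has made 7% of its change in bond order.

On average the two forming bonds stand at 12% of their change in bond order.

The blind forecast that the transition state would be early holds: this is an early transition state.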